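`C[C:1]1=[CH:4][CH2:6][C@@H:8]1C`

Which bonds have to change here? C6-C8 breaks, C6-C4 rises to a double bond, C1-C8 rises to a double bond, and C4-C1 drops to a single bond. Now look at the molecule that carries them. The reactant `C[C:1]1=[CH:4][CH2:6][C@@H:8]1C` is a four-membered ring with one methyl group on C1 and another on C8. Cut the ring at C6-C8 and you hold the open chain `C=C/C(C)=C/C`, with its two double bonds and both methyl groups still in place.

The saddle point between these structures and the minima on both sides were optimised at B3LYP-D3(BJ)/def2-SVP, and every other level you meet today is a single point on those geometries. So ask two questions. How high is the barrier at each level? And how far does the number at each single point lie from the number at the level that found the geometry?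

Before any energy, one convention: barriers are counted from the reactant at its lowest located minimum; unless something else is named they are given in electronic energy, in the gas phase, at B3LYP-D3(BJ)/def2-SVP. The level that found the geometry gives a barrier of 34.8 kcal/mol in electronic energy above the reactant at its lowest located minimum at B3LYP-D3(BJ)/def2-SVP in the gas phase. Now keep the structures and change the level. The first single point brings a barrier of 35.3 kcal/mol in electronic energy above the reactant at its lowest located minimum at B3LYP/6-31G(d)//B3LYP-D3(BJ)/def2-SVP in the gas phase. Second in line stands a barrier of 32.6 kcal/mol in electronic energy above the reactant at its lowest located minimum at B3LYP-D3(BJ)/def2-TZVP//B3LYP-D3(BJ)/def2-SVP in the gas phase. Then come the two remaining names, and the first of them carries a barrier of 37.1 kcal/mol in electronic energy above the reactant at its lowest located minimum at ωB97M-V/def2-TZVP//B3LYP-D3(BJ)/def2-SVP in the gas phase. The series closes with a barrier of 40.4 kcal/mol in electronic energy above the reactant at its lowest located minimum at ωB97X-D/def2-SVP//B3LYP-D3(BJ)/def2-SVP in the gas phase.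

What about the two ends of the step? Does the open chain lie beneath the ring at every level? You begin again at the geometry's own level, with a -9.6 kcal/mol reaction energy in electronic energy between the separate, relaxed molecules of the two sides at B3LYP-D3(BJ)/def2-SVP in the gas phase. Next comes a -9.2 kcal/mol reaction energy in electronic energy between the separate, relaxed molecules of the two sides at B3LYP/6-31G(d)//B3LYP-D3(BJ)/def2-SVP in the gas phase. The third entry is a -12.3 kcal/mol reaction energy in electronic energy between the separate, relaxed molecules of the two sides at B3LYP-D3(BJ)/def2-TZVP//B3LYP-D3(BJ)/def2-SVP in the gas phase. After it you meet a -7.0 kcal/mol reaction energy in electronic energy between the separate, relaxed molecules of the two sides at ωB97M-V/def2-TZVP//B3LYP-D3(BJ)/def2-SVP in the gas phase. The fifth entry is a -3.8 kcal/mol reaction energy in electronic energy between the separate, relaxed molecules of the two sides at ωB97X-D/def2-SVP//B3LYP-D3(BJ)/def2-SVP in the gas phase.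

Back to the barrier, then, and to the second question. How far does each single point lie from the starting number? Take the levels in the same order as before. For the first of them, in electronic energy in the gas phase, the change from B3LYP-D3(BJ)/def2-SVP to B3LYP/6-31G(d)//B3LYP-D3(BJ)/def2-SVP moves the barrier, counted from the reactant at its lowest located minimum, by 0.4 kcal/mol, which counts as about the same. For the second, in electronic energy in the gas phase, the change from B3LYP-D3(BJ)/def2-SVP to B3LYP-D3(BJ)/def2-TZVP//B3LYP-D3(BJ)/def2-SVP lowers the barrier, counted from the reactant at its lowest located minimum, by 2.3 kcal/mol. Turning to the third, in electronic energy in the gas phase, the change from B3LYP-D3(BJ)/def2-SVP to ωB97M-V/def2-TZVP//B3LYP-D3(BJ)/def2-SVP raises the barrier, counted from the reactant at its lowest located minimum, by 2.3 kcal/mol. And for the fourth, in electronic energy in the gas phase, the change from B3LYP-D3(BJ)/def2-SVP to ωB97X-D/def2-SVP//B3LYP-D3(BJ)/def2-SVP raises the barrier, counted from the reactant at its lowest located minimum, by 5.5 kcal/mol.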